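Start with the alkene partner, `CO[C:2]1=[CH:8]CCCC1`: a six-membered carbon ring whose double bond runs between C2 and C8, with a methoxy group on C2 and one hydrogen on C8. Its partner is nitrous oxide, `[N-:3]=[N+:4]=[O:1]`, a chain of three atoms, N3, N4 and O1, drawn with a formal negative charge on N3 and a formal positive charge on N4. The product is `CO[C@:2]12CCCC[C@H:8]1[N:3]=[N:4][O:1]2`. The step drawn here, read from left to right, is a 1,3-dipolar cycloaddition of nitrous oxide to an alkene.

Two bonds are new on the product side: O1-C2 forms at the carbon with the methoxy group, and N3-C8 forms at the carbon with the hydrogen. The double bond C2-C8 drops to a single bond, and O1-N4 drops to a single bond as well. The product holds every atom of both reactants. A new five-membered ring closes through O1, N4, N3, C8 and C2, and it shares the C2-C8 edge with the six-membered carbon ring. C2 now carries two oxygens, the methoxy oxygen and O1, besides C8 and a ring methylene; C8 carries N3, its hydrogen and a ring methylene besides C2. In the product neither N3 nor N4 carries a formal charge. C2 and C8 are both drawn as stereocentres there.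

By reaction energy is meant the difference between the separate, relaxed molecules of the two sides; all energies are electronic energies in the gas phase; both levels are run on one set of geometries, from B3LYP-D3(BJ)/def2-SVP. For this step the calculation gives a reaction energy of -9.1 kcal/mol at B3LYP-D3(BJ)/def2-SVP and of -5.3 kcal/mol at B3LYP-D3(BJ)/def2-TZVP: a shift of +3.8 kcal/mol. In this class, with 152 steps counted, shifts run from +3.4 kcal/mol to +4.7 kcal/mol in eight cases of ten, with a median of +4.0 kcal/mol; among those counted, this step lies inside that span. On a further step of the class, the estimate of the reaction energy at B3LYP-D3(BJ)/def2-TZVP is the value at B3LYP-D3(BJ)/def2-SVP plus 4.0 kcal/mol, with a margin of 0.7 kcal/mol, that span's farthest reach from its median; that margin is on the change of level alone. Worked on this step, -9.1 kcal/mol plus 4.0 kcal/mol makes -5.1 kcal/mol, where B3LYP-D3(BJ)/def2-TZVP gives -5.3 kcal/mol; the difference, 0.2 kcal/mol, is inside the margin. On the same geometries the more reliable ωB97M-V/def2-TZVP gives this step a reaction energy of -15.2 kcal/mol.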